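Which bonds have to be made and broken in this step: `[CH3:7][OH:9].COC/[N:6]=[CH:3]/c1ccccc1>>[CH2:7]=[O:9].COC[NH:6][CH2:3]c1ccccc1`? The step drawn here, read from left to right, is an uncatalysed transfer of two hydrogens from an alcohol to an imine.

Start with the left side, where you have two molecules. The alcohol, `[CH3:7][OH:9]`, is methanol: C7 carries three hydrogens, H7 among them, and a single bond to O9, and O9 carries H9. The imine, `COC/[N:6]=[CH:3]/c1ccccc1`, has a double bond between C3 and N6. What sits on C3? A phenyl ring and one hydrogen. What sits on N6? A methoxymethyl group: a methylene carbon joined to N6, then an ether oxygen, then a methyl group. The phenyl ring and the methoxymethyl group hold no bond that changes.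

Which hydrogens change partner? You can name them after the labelled atoms they start on. H7 is bonded to C7 on the left and to C3 on the right: H7-C7 breaks and H7-C3 forms. H9 is bonded to O9 on the left and to N6 on the right: O9-H9 breaks and H9-N6 forms. That makes two bonds broken and two formed, and these two hydrogens are the only atoms that change molecule.

And the bonds between the heavy atoms? C7-O9 rises to a double bond, and C3-N6 drops to a single bond. Both stay in place as links, so no molecule falls apart and none joins another.

What stands on the right? You get formaldehyde, `[CH2:7]=[O:9]`, and the amine `COC[NH:6][CH2:3]c1ccccc1`, whose C3 is now a methylene carbon between N6 and the phenyl ring, and whose N6 bears the former H9 beside the methoxymethyl group. Does a ring close anywhere? No: the phenyl ring is the only ring on either side. Does a formal charge appear? No: all four species are drawn neutral.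

B3LYP-D3(BJ)/def2-SVP for energies, geometries and harmonic frequencies alike, ideal gases at 298.15 K and 1 atm each; in this class two molecules meet at the saddle point, and barriers count from the separated molecules. Added here are the changes in zero-point energy and thermal enthalpy and the entropy term, which is minus the temperature times the change in entropy. A correction of +9.9 kcal/mol leads from 20.5 kcal/mol in electronic energy to 30.4 kcal/mol in free energy. The entropy term alone comes to +12.4 kcal/mol: at the saddle point two molecules move as one unit, and free motion has turned into vibration. In the 76 reactions counted for this class the median correction is +10.6 kcal/mol, four in five from +10.0 kcal/mol to +12.3 kcal/mol; here it lies under that range. Among these reactions a correction of +10.6 kcal/mol brought the electronic barrier to the one in free energy, within a margin of 1.7 kcal/mol, in at least four cases in five. For this reaction the sum is 31.1 kcal/mol, the computed barrier 30.4 kcal/mol: a gap of 0.7 kcal/mol, inside the margin; the margin is the longer of that range's two sides from the median, so a reaction beyond the end nearer the median can still lie inside it. This step's electronic barrier is better taken from ωB97M-V/def2-TZVP, which on the same geometries gives 30.7 kcal/mol.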